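The ring of atoms in which the bonds change is where we begin, and to find it we write the step on the board: `C[C:6](C)=[C:3](O)/[C:7](C)=[CH:9]/O>>C[C:6]1(C)[C:3](O)=[C:7](C)[CH:9]1O`. At the saddle point the reacting atoms C6, C3, C7 and C9 form a ring of four atoms.

Let us read the two ends of the arrow. On the left we have an open chain of four carbons. C6 carries two methyl groups and a double bond to C3, and C3 bears a hydroxyl group. C3 is joined by a single bond to C7, which carries a methyl group and a double bond to C9. C9 bears a hydroxyl group and a hydrogen. On the right the drawn product has a four-membered carbon ring. C6-C9 is the new bond. C3-C6 drops to a single bond, C3-C7 rises to a double bond, and C7-C9 drops to a single bond.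

The saddle point and the minima on both sides are optimised at B3LYP-D3(BJ)/def2-SVP, and each other level we look at is a single point on those structures. Two questions now stand on the board. How high is this saddle point? And how far does that number differ from one level to the next?

A word on our counting: barriers are counted from the minimum at the reactant end of the path; unless something else is named they are given in electronic energy, in the gas phase, at B3LYP-D3(BJ)/def2-SVP. We begin with the level of the geometry, where the calculation gives a barrier in electronic energy above the minimum at the reactant end of the path at B3LYP-D3(BJ)/def2-SVP in the gas phase that comes to 33.3 kcal/mol. The step as a whole comes with a 5.7 kcal/mol reaction energy in electronic energy between the minima at the two ends of the path at B3LYP-D3(BJ)/def2-SVP in the gas phase.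

Now we stay with these structures. At B3LYP-D3(BJ)/def2-SVP, in electronic energy, the D3(BJ) dispersion term moves the barrier, counted from the minimum at the reactant end of the path, by 0.7 kcal/mol, which counts as about the same. What we write down next is a barrier in electronic energy above the minimum at the reactant end of the path at B3LYP/def2-SVP//B3LYP-D3(BJ)/def2-SVP in the gas phase that comes to 34.0 kcal/mol. Beside it goes a 5.8 kcal/mol reaction energy in electronic energy between the minima at the two ends of the path at B3LYP/def2-SVP//B3LYP-D3(BJ)/def2-SVP in the gas phase.

Two further levels remain. The first brings a barrier in electronic energy above the minimum at the reactant end of the path at M06-2X/def2-TZVP//B3LYP-D3(BJ)/def2-SVP in the gas phase that comes to 36.4 kcal/mol. For the step as a whole it brings a 4.4 kcal/mol reaction energy in electronic energy between the minima at the two ends of the path at M06-2X/def2-TZVP//B3LYP-D3(BJ)/def2-SVP in the gas phase. Going from B3LYP-D3(BJ)/def2-SVP to M06-2X/def2-TZVP//B3LYP-D3(BJ)/def2-SVP, in electronic energy in the gas phase, raises the barrier, counted from the minimum at the reactant end of the path, by 3.1 kcal/mol.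

The second brings a barrier in electronic energy above the minimum at the reactant end of the path at ωB97M-V/def2-TZVP//B3LYP-D3(BJ)/def2-SVP in the gas phase that comes to 35.1 kcal/mol. For the step as a whole we write a 2.6 kcal/mol reaction energy in electronic energy between the minima at the two ends of the path at ωB97M-V/def2-TZVP//B3LYP-D3(BJ)/def2-SVP in the gas phase. Going from B3LYP-D3(BJ)/def2-SVP to ωB97M-V/def2-TZVP//B3LYP-D3(BJ)/def2-SVP, in electronic energy in the gas phase, raises the barrier, counted from the minimum at the reactant end of the path, by 1.8 kcal/mol.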